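Let us begin with what the forecaster had on the desk, and what it lacked. It had the two reactants, `C[C:9](C)=[CH2:4]` and `N[CH:7]1O[C:6](=O)[O:3]1`, the product `C[C:9](C)([C:6](=O)O[C:7](N)=[O:3])[CH3:4]`, and the list of bonds that change. It had no geometry of the saddle point and no energy of any kind.

What can you read off the drawings yourself? The alkene has a methylene end, C4, and an inner carbon, C9, that carries two methyl groups. The other reactant is a ring of four atoms, in which C7 bears an amino group and the hydrogen H7, and C6 bears a carbonyl oxygen. Between the reactants and the product, C4-H7 forms and C9-C6 forms, while C7-H7 breaks and C6-O3 breaks. The six reacting atoms make up a ring at the transition state, and the product side is one molecule.

How did the forecaster reason toward a barrier? The forecaster argued that all four bond changes would have to be paid for in one transition state, with no catalyst to help. It reasoned that the amino group and the ring oxygen on C7 should make H7 hydridic and should stabilise C7 as the hydrogen leaves. The forecaster thought that the two methyl groups would send the hydrogen to C4 and leave C9 to bond to C6, which it pictured as electrophilic, but it probably had their effect backwards: they would normally send an electrophile to C4 and a hydride to C9. Against what it counted as helps, the forecaster expected a price for building a quaternary carbon at C9 and for cleaving a strong carbon-oxygen bond. A barrier that is high but not extreme was what it expected.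

And the geometry? The forecaster expected H7 to sit roughly between C7 and C4, so that C4-H7 should be stretched beyond a normal bond. It reasoned that C6-O3 would be well elongated but not severed, since O3 should gain carbonyl character only as C9-C6 forms. The forecaster assumed that making and breaking would keep pace, and it concluded that the transition state would be central.

Now to the saddle point itself, where the calculation gives lengths of 1.36 Å for C4-H7 and 1.98 Å for C9-C6 and 1.32 Å for C7-H7 and 1.52 Å for C6-O3 at the transition state. How far has each bond changed there? A word on the measures: charges are IAO charges and bond orders are Wiberg bond orders in the IAO basis, at B3LYP-D3(BJ)/def2-SVP on the data set's geometries. For the hydrogen transfer, C7-H7 has made 49% of its change in bond order at the transition state, and C4-H7 has made 47% of its change in bond order. For the carbon-carbon bond, C9-C6 has made 48% of its change in bond order. For the ring bond, C6-O3 has made 27% of its change in bond order. Over the set, the four forming and breaking bonds have made 43% of their change in bond order on average, and the calculation gives a synchronicity of 0.88 at the transition state.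

How high is the saddle point? For the energies you need the convention: the level is B3LYP-D3/TZVP in the gas phase and the energies are given in electronic energy, unless something else is named; a barrier is counted from the separate reactants, each as the data set optimised it on its own. The saddle point and the energies, at B3LYP-D3/TZVP, come from the RGD1 data set, which assigned the saddle point to this reaction with a trained classifier and reports no path followed from it at a DFT level; ours, on the data set's geometries, are the bond orders and charges, at B3LYP-D3(BJ)/def2-SVP. The calculation gives a 59.6 kcal/mol barrier in electronic energy at B3LYP-D3/TZVP in the gas phase (above the separate reactants, each as the data set optimised it on its own). For the two sides it gives a reaction energy in electronic energy at B3LYP-D3/TZVP in the gas phase (between the molecules of the two sides, each as the data set optimised it on its own) that comes to -44.1 kcal/mol. For the way back it gives a reverse barrier in electronic energy at B3LYP-D3/TZVP in the gas phase (above the product as the data set optimised it on its own) that comes to 103.7 kcal/mol.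

That leaves the verdicts, one item after another. On the barrier: the blind forecast of 44.0 kcal/mol for the barrier in electronic energy at B3LYP-D3/TZVP in the gas phase (above the separate reactants, each as the data set optimised it on its own) came out 15.6 kcal/mol too low. On the place of the transition state: the blind forecast that the transition state would be central holds: the saddle point is central. On the new bond to hydrogen: the blind forecast of 1.45 Å for C4-H7 at the transition state came out 0.09 Å too long, which counts as a hit. On the ring bond: the forecast of 2.05 Å for C6-O3 came out 0.53 Å too long.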